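How high is the barrier for this ring closure, and what becomes of that number when the level of theory changes?

Begin with the ring of atoms in which the bonds change: at the saddle point the reacting atoms form a ring of six, and you can read them off the reaction as drawn, `c1csc(/[CH:6]=[CH:1]/[CH:8]=[CH2:5])c1.COC(=O)[CH:9]=[CH2:2]>>COC(=O)[C@H:9]1[C@@H:6](c2cccs2)[CH:1]=[CH:8][CH2:5][CH2:2]1`. Walk round that ring and you pass C5, C8, C1, C6, C9 and C2. As drawn, from left to right, this step is a Diels-Alder reaction.

Now take the drawn structures bond by bond. In the chain on the left, C1-C6 and C5-C8 are double bonds, with the single bond C8-C1 between them. C6 bears a five-membered ring with a sulfur atom, and that ring appears unchanged on both sides. In the second molecule, C2-C9 is the double bond, and C9 bears the methoxycarbonyl group. Two new bonds form, C5-C2 and C6-C9. C1-C6, C5-C8 and C2-C9 each drop to a single bond, and C8-C1 rises to a double bond. The saddle point has the endo shape, with methoxycarbonyl as the reference group, and the carbonyl group on C9 is s-cis.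

The saddle point and the minima on both sides were optimised at B3LYP-D3(BJ)/def2-SVP; every other level is a single point on those geometries. What stands open? How high is the saddle point above the separated molecules, how much energy lies between the two sides, and what does each quantity become at another level?

The setting, unless another is named: electronic energy, B3LYP-D3(BJ)/def2-SVP, the gas phase, with a barrier measured from the separated molecules. The climb to the saddle point comes out as a barrier of 6.9 kcal/mol at B3LYP-D3(BJ)/def2-SVP in the gas phase, in electronic energy, above the separated molecules. Between the two sides, the calculation finds a -40.7 kcal/mol reaction energy at B3LYP-D3(BJ)/def2-SVP in the gas phase, in electronic energy, between the separate, relaxed molecules of the two sides.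

Next, hold the structures, keep the basis set and take a single point with a new functional. What does it give for the two quantities? This single point carries a barrier of 11.7 kcal/mol at ωB97X-D/def2-SVP//B3LYP-D3(BJ)/def2-SVP in the gas phase, in electronic energy, above the separated molecules. For the two sides it has a -49.5 kcal/mol reaction energy at ωB97X-D/def2-SVP//B3LYP-D3(BJ)/def2-SVP in the gas phase, in electronic energy, between the separate, relaxed molecules of the two sides. From B3LYP-D3(BJ)/def2-SVP to ωB97X-D/def2-SVP//B3LYP-D3(BJ)/def2-SVP the barrier, counted from the separated molecules, rises by 4.8 kcal/mol; both barriers are in electronic energy in the gas phase.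

One change remains, and it concerns the basis set. What do the two quantities become on the same structures? This second single point yields a barrier of 15.9 kcal/mol at ωB97X-D/def2-TZVP//B3LYP-D3(BJ)/def2-SVP in the gas phase, in electronic energy, above the separated molecules. For the two sides it yields a -41.4 kcal/mol reaction energy at ωB97X-D/def2-TZVP//B3LYP-D3(BJ)/def2-SVP in the gas phase, in electronic energy, between the separate, relaxed molecules of the two sides. From B3LYP-D3(BJ)/def2-SVP to ωB97X-D/def2-TZVP//B3LYP-D3(BJ)/def2-SVP the barrier, counted from the separated molecules, rises by 9.0 kcal/mol; both barriers are in electronic energy in the gas phase.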